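In `CO[C@@:3]12[CH:6]=[CH:11][C@@H:5]([O:9][C:4]1=O)[C:10](SC)=[CH:2]2>>CO[c:3]1[cH:6][cH:11][cH:5][c:10](SC)[cH:2]1.O=[C:4]=[O:9]`, the bonds that have to be broken are C3-C4 and C5-O9, and no bond is drawn between atoms that were unbonded in the reactant. As drawn, from left to right, this step is a retro-Diels-Alder loss of carbon dioxide from the bicyclic adduct of a 2-pyrone and an alkyne. The reactant, `CO[C@@:3]12[CH:6]=[CH:11][C@@H:5]([O:9][C:4]1=O)[C:10](SC)=[CH:2]2`, is a single bicyclic molecule: a six-membered carbocycle spanned between C3 and C5 by a lactone bridge of C4 and O9. C4 is the carbonyl carbon of that lactone, and O9 is its ring oxygen. C3 carries a methoxy group, C5 carries a hydrogen, and C10 carries a methylsulfanyl group. On the product side, the bridge atoms C4 and O9 leave as carbon dioxide, `O=[C:4]=[O:9]`. O9-C4 rises to a double bond. The other product, `CO[c:3]1[cH:6][cH:11][cH:5][c:10](SC)[cH:2]1`, is a benzene ring built from the six carbons of the carbocycle, with the methoxy group on C3 and the methylsulfanyl group on C10, in a meta relation across C2. Drawn single in the reactant, C3-C6, C3-C2, C11-C5 and C5-C10 gain double-bond character in that ring. C6-C11 and C2-C10, drawn double in the reactant, lose double-bond character in it. The two reaction energies told here are taken between the separate, relaxed molecules of the two sides, as the product side's energy less the reactant side's; energies, geometries and harmonic frequencies alike come from B3LYP-D3(BJ)/def2-SVP, gas phase; in this class one molecule becomes two. This step has an electronic reaction energy of -51.2 kcal/mol; with zero-point energy it stands at -52.7 kcal/mol: a correction of -1.5 kcal/mol. The correction is a change in zero-point energy, the energy that every vibration keeps even at absolute zero: one molecule ends as two, so some vibrations have turned into free motion, and the product side holds less zero-point energy. Leaving the class aside and counting all 8,144 computed steps in which one molecule becomes two, none larger than 24 non-hydrogen atoms, the correction has a median of -3.8 kcal/mol, and four in five lie between -5.0 kcal/mol and -2.4 kcal/mol; without a class to go by, the estimate is the electronic reaction energy less 3.8 kcal/mol, give or take 1.4 kcal/mol. In this class by itself 367 steps are counted: a median correction of -2.1 kcal/mol, with four in five from -2.4 kcal/mol to -1.6 kcal/mol; the step told here stands over that range. On a further step of the class the estimate of the reaction energy with zero-point energy is its electronic reaction energy less 2.1 kcal/mol, give or take 0.5 kcal/mol, that range's farthest reach from its median; both margins are on the correction between the two kinds of energy, neither on the level's own error. Here the rule by the count of molecules yields -55.0 kcal/mol and the calculation -52.7 kcal/mol: a gap of 2.3 kcal/mol, outside that rule's margin of 1.4 kcal/mol. By the class's rule the estimate is -51.2 kcal/mol less 2.1 kcal/mol, or -53.3 kcal/mol: a gap of 0.6 kcal/mol to the computed -52.7 kcal/mol, outside that rule's margin of 0.5 kcal/mol; of the two the class's rule lands nearer.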